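What happens between these two molecules, and how high is the barrier of the step?

Look at the groups on and next to the reacting atoms in `C[Si](C)(C)[C:6](=[O:3])[CH:2]=[C:7]=[O:4].C[CH:5]=[O:1]>>C[Si](C)(C)[C:6]1=[CH:2][C:7](=[O:4])[O:1][C@H:5](C)[O:3]1`. The step drawn here, read from left to right, is a [4+2] cycloaddition of an alpha-oxoketene with a carbonyl compound to a 1,3-dioxin-4-one. The oxoketene, `C[Si](C)(C)[C:6](=[O:3])[CH:2]=[C:7]=[O:4]`, is a chain of three carbons. C6 carries the trimethylsilyl group and is doubly bonded to O3. C2, its neighbour, carries one hydrogen and is doubly bonded to C7, and C7 is doubly bonded to O4. The aldehyde, `C[CH:5]=[O:1]`, is acetaldehyde: C5 carries a methyl group and a hydrogen and is doubly bonded to O1.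

Now read the changes between the labelled atoms. The chain O3, C6, C2, C7 is the four-atom part of the cycloaddition, and C5 with O1 is the two-atom part. Two new bonds join the molecules: O3-C5 forms, and C7-O1 forms. The double bond C5-O1 drops to a single bond, O3-C6 drops to a single bond, and C2-C7 drops to a single bond, while C6-C2 rises to a double bond. No drawn bond breaks.

What is new in `C[C@H:5]1[O:1][C:7](=[O:4])[CH:2]=[C:6]([Si](C)(C)C)[O:3]1` is a six-membered ring closed through O1 and O3 on C5. C5 now bears two oxygens beside its methyl group and hydrogen, and it is drawn as a stereocentre. C7 bears O1 and O4, and C6 bears O3 and the trimethylsilyl group on the ring double bond.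

Counted from the complex of the two partners: electronic energies, gas phase, geometries from B3LYP-D3(BJ)/def2-SVP throughout. The two molecules first bind to a complex that lies 8.4 kcal/mol below them at B3LYP-D3(BJ)/def2-SVP; the saddle point lies above that complex and 3.8 kcal/mol below the separated molecules: hence the barriers here count from the complex. The depth of the complex is no sharp number here: in a double-zeta basis close partners borrow each other's basis functions, and that lowers both the complex and the transition state by a few kcal/mol against the separated molecules. At B3LYP-D3(BJ)/def2-SVP this step's barrier is 4.6 kcal/mol, at B3LYP-D3(BJ)/def2-TZVP 6.4 kcal/mol: a move by +1.8 kcal/mol. Over 248 steps of the class, computed alike, that change has a median of +1.7 kcal/mol; its middle eight tenths run from +0.8 kcal/mol to +2.4 kcal/mol: this step lies inside that span. In eight of ten or more of these steps the class's median, added to the barrier at B3LYP-D3(BJ)/def2-SVP, gave the barrier at B3LYP-D3(BJ)/def2-TZVP to within 0.9 kcal/mol: on a next step of the class computed alike allow for that much. For this step the sum is 6.3 kcal/mol and the barrier at B3LYP-D3(BJ)/def2-TZVP 6.4 kcal/mol: 0.1 kcal/mol apart, within the allowance; taken as it is, the barrier at B3LYP-D3(BJ)/def2-SVP misses that at B3LYP-D3(BJ)/def2-TZVP by 1.8 kcal/mol; this step is one of the 248 steps counted.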